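`C/[N:5]=[C:6](O)/C=[C:7](/C)[C:4]#N`

What correction does the barrier of this step carry, and what margin do I keep on a further step like it?

Let us start with the ring of atoms in which the bonds change: C4, N5, C6 and C7 are the reacting atoms, and at the saddle point they form a ring of four atoms. The reaction as drawn is `C/[N:5]=[C:6](O)/C=[C:7](/C)[C:4]#N>>C[N:5]([C:4]#N)[C@:6]1(O)C=[C:7]1C`. In this step a carbon-carbon bond forms, a carbon-nitrogen bond forms, a carbon-carbon bond breaks and a carbon-nitrogen double bond becomes a single bond; the steps of its class, steps that start from one molecule, taken from a public data set and computed anew, all share this pattern of bonds between the same elements. The class takes in which changing bonds share an atom and leaves out all else in a structure; in size the members go up to 10 non-hydrogen atoms.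

The reactant is an open chain. N5 carries a methyl group and stands in a double bond to C6. C6 bears a hydroxyl group and is joined to a carbon with one hydrogen, and that carbon stands in a double bond to C7. C7 bears a methyl group and a cyano group, whose carbon is C4.

In the step, C7-C4 breaks and N5-C4 forms, which places the cyano group on N5. C6-C7 forms, and C6-N5 drops to a single bond. New in the product is a three-membered carbon ring, closed by C6-C7, with its double bond at C7. C6 now bears the hydroxyl group and N5 as well as its two ring bonds, and N5 bears the methyl group, the cyano group and C6.

B3LYP-D3(BJ)/def2-SVP, gas phase, for energies, geometries and harmonic frequencies alike; in this class one molecule passes through the saddle point, and both barriers count from the minimum at the reactant end of the path. Vibrations keep half a quantum each even at absolute zero: the zero-point energy; its change on the way to the saddle point goes into the barrier. This step's barrier: 82.6 kcal/mol in electronic energy, 80.7 kcal/mol with zero-point energy; the correction is -1.9 kcal/mol. 99 steps counted for the class: a median correction of -2.4 kcal/mol, four in five between -3.3 kcal/mol and -1.5 kcal/mol; this step's correction lies inside that range. With 2.4 kcal/mol taken off, the electronic barrier met the barrier with zero-point energy within 0.9 kcal/mol in at least four of five counted steps; the same serves for a further step of the class. The rule's answer for this step is 80.2 kcal/mol, the calculated barrier 80.7 kcal/mol; they part by 0.5 kcal/mol: inside the margin.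

How often such an estimate holds was counted on some computed cases of the class; for further cases it may hold less often.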